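`C1CC[CH:6]=[N+:5]([O-:4])C1.C/[CH:2]=[CH:9]\C(F)(F)F`

I start with what both reactions share. The six-membered ring `[O-:4][N+:5]1=[CH:6]CCCC1` is the same in each. Its O4 sits on N5, and N5 is double-bonded to C6. The alkene also keeps its methyl group on C2 in each. I write out the trifluoromethyl reaction: `C1CC[CH:6]=[N+:5]([O-:4])C1.C/[CH:2]=[CH:9]\C(F)(F)F>>C[C@H:2]1[O:4][N:5]2CCCC[C@H:6]2[C@H:9]1C(F)(F)F`. Two bonds form, C6-C9 and O4-C2. C6-N5 drops to a single bond, and C9-C2 drops to a single bond. O4, N5, C6, C9 and C2 end up in one new ring.

Now the one change. The group on C9 is trifluoromethyl in that reaction. In the other, the alkene is `C/[CH:2]=[CH:9]\OC(F)(F)F`, and an oxygen stands between C9 and the fluorinated carbon. C9 is one end of the new bond C6-C9. The change sits right on a reacting atom, then.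

I have three questions. How high is each barrier? What happens to each new bond at the transition state? What charge sits on the two alkene carbons?

Barriers come next, and I fix the convention. The setting, unless another is named: electronic energy, ωB97M-V/def2-TZVP//B3LYP-D3(BJ)/def2-SVP, the gas phase, with a barrier measured from the separated molecules. The members are compared by their endo transition states, and the exo ones are left out. In the calculation, from the trifluoromethyl member to the trifluoromethoxy member the barrier in electronic energy above the separated molecules at ωB97M-V/def2-TZVP//B3LYP-D3(BJ)/def2-SVP in the gas phase goes up by 3.9 kcal/mol, from 8.9 kcal/mol to 12.8 kcal/mol.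

I turn to the two transition states. Charges are IAO charges and bond orders are Wiberg bond orders in the IAO basis, at B3LYP-D3(BJ)/def2-SVP. Where on the path do they stand? The transition state is central in both members. The group sits on C9, and the bond to ask about now is C6-C9. The two members are about the same in the share of its change in bond order that C6-C9 has made, the charge on C6 and the charge on O4, all at the transition state. I move on to the other new bond, O4-C2. Here the computed structures give a contrast: the share of its change in bond order that O4-C2 has made at the transition state of the trifluoromethoxy member, 41%, is smaller than that at the transition state of the trifluoromethyl member, 49%. How do the two new bonds compare within the trifluoromethoxy member? C6-C9 and O4-C2 are about equally far along at the transition state of the trifluoromethoxy member.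

Next I check where the step ends. The reaction energy in electronic energy between the separate, relaxed molecules of the two sides at ωB97M-V/def2-TZVP//B3LYP-D3(BJ)/def2-SVP in the gas phase for the trifluoromethyl member, -37.3 kcal/mol, and that for the trifluoromethoxy member, -37.3 kcal/mol, are about the same.

I go back to the alkene carbons, starting with the one that carries the group. The charge on C9 at the transition state of the trifluoromethyl member, -0.30 e, is more negative than that at the transition state of the trifluoromethoxy member, -0.04 e. I take its neighbour, C2, which carries the methyl group. The charge on C2 at the transition state of the trifluoromethoxy member, -0.06 e, is more negative than that at the transition state of the trifluoromethyl member, -0.01 e.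

Does the charge on C2 go along with the barrier in this pair?

In this pair the lower barrier in electronic energy above the separated molecules at ωB97M-V/def2-TZVP//B3LYP-D3(BJ)/def2-SVP in the gas phase goes with the less negative charge on C2 at the transition state.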